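`[H]/N=[CH:4]\C.[H]/N=[C:3](/C)[NH2:9]`

Which of the bonds C3-C4, N9-H4, C4-H4 and C3-N9 have to be made, and which broken, in `[H]/N=[CH:4]\C.[H]/N=[C:3](/C)[NH2:9]>>[H]/N=[C:3](C)\[C:4](C)=N\[H].[NH3:9]`?

The class of this step gathers steps that start from two molecules, drawn from a public data set and recomputed at one level, in each of which, as here, a carbon-carbon bond forms, a hydrogen-nitrogen bond forms, a carbon-hydrogen bond breaks and a carbon-nitrogen bond breaks.

The sorting looks at the changing bonds and at which of them share an atom, at nothing beyond in the molecules; the members hold up to 10 non-hydrogen atoms.

What are the two molecules that meet? The first, `[H]/N=[CH:4]\C`, is an imine. Its carbon C4 carries a methyl group and the hydrogen H4, and a double bond joins C4 to a nitrogen that bears one hydrogen. The second, `[H]/N=[C:3](/C)[NH2:9]`, is an amidine. Its carbon C3 carries a methyl group and the amino group of N9, which bears two hydrogens, and a double bond joins C3 to another nitrogen that bears one hydrogen.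

Which atoms exchange partners? On the imine, C4-H4 breaks, and N9-H4 forms on the amino nitrogen of the partner. On the amidine, C3-N9 breaks, and C3-C4 forms between the two molecules.

What shape do the reacting atoms take at the saddle point? C3, C4, H4 and N9 form a ring of four atoms there.

What is new in the products? In `[H]/N=[C:3](C)\[C:4](C)=N\[H]` the new bond is C3-C4: C3 now bears C4 where it bore N9, and C4 bears C3 where it bore H4. The second product, `[NH3:9]`, is ammonia, with H4 as the third hydrogen on N9.

The two barriers are taken from the separated molecules; one level serves throughout, B3LYP-D3(BJ)/def2-SVP, for geometries and harmonic frequencies too; free energies are for ideal gases at 1 atm each, 298.15 K; in this class two molecules meet at the saddle point.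

A free energy of activation holds more than the electronic barrier: the changes in zero-point energy and thermal enthalpy, and the entropy change times minus the temperature.

In free energy the barrier of this step reads 82.9 kcal/mol, in electronic energy 73.1 kcal/mol: they differ by the correction, +9.8 kcal/mol.

At the saddle point the two partners travel and tumble as one body; the free motion that is lost shows in the entropy term, +12.0 kcal/mol by itself.

130 steps of the class are counted: their median correction is +9.7 kcal/mol, and four of five run from +8.3 kcal/mol to +11.2 kcal/mol; this step's correction lies inside that range.

A margin of 1.5 kcal/mol around the electronic barrier plus 9.7 kcal/mol took in at least four in five of these steps: keep it for a further step.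

The rule's answer for this step is 82.8 kcal/mol, the calculated barrier 82.9 kcal/mol; they part by 0.1 kcal/mol: inside the margin.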